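Which groups sit on or next to the reacting atoms of `C/[N:2]=[C:5](C)/[CH:1]=[CH:3]\[O:6][SiH:7](C)C`? Si7 carries one hydrogen and two methyl groups, and it is bonded to O6. O6 is attached to C3, a carbon with one hydrogen, and C3 is joined by a double bond to C1, which also has one hydrogen. C1 is joined by a single bond to C5. C5 bears a methyl group and is joined by a double bond to N2, and N2 bears a methyl group of its own.

What does the drawing make of this chain of atoms? The step as drawn is `C/[N:2]=[C:5](C)/[CH:1]=[CH:3]\[O:6][SiH:7](C)C>>C[N:2](/[C:5](C)=[CH:1]\[CH:3]=[O:6])[SiH:7](C)C`.

The step drawn here, read from left to right, is a 1,5-shift of a silyl group from oxygen to nitrogen.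

Which bonds change between the labelled atoms? N2-Si7 forms and O6-Si7 breaks. C3-O6 rises to a double bond, and C1-C3 drops to a single bond. C5-C1 rises to a double bond, and N2-C5 drops to a single bond.

What is new in `C/[C:5](=[CH:1]/[CH:3]=[O:6])[N:2](C)[SiH:7](C)C`? C3 now bears the aldehyde oxygen, and N2 now has three single bonds: to its methyl group, to C5 and to Si7.

Barriers from the reactant at its lowest located minimum, in electronic energy, in the gas phase, on geometries optimised at B3LYP-D3(BJ)/def2-SVP.

This step's barrier is 8.4 kcal/mol at B3LYP-D3(BJ)/def2-SVP and 9.3 kcal/mol at B3LYP-D3(BJ)/def2-TZVP: it moves by +0.9 kcal/mol.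

In its class, 64 steps computed alike, the same change comes to +1.1 kcal/mol in the median and to between +0.7 kcal/mol and +3.0 kcal/mol in eight of ten: this step lies inside that span.

The class's median move, +1.1 kcal/mol, is smaller than the allowance, so it is the allowance that counts; the barrier at B3LYP-D3(BJ)/def2-TZVP of a next step computed alike is estimated by its barrier at B3LYP-D3(BJ)/def2-SVP with the class's median added, give or take 1.9 kcal/mol: it held in eight of ten or more of these steps.

If nothing is added, this step's barrier at B3LYP-D3(BJ)/def2-SVP is 0.9 kcal/mol off the one at B3LYP-D3(BJ)/def2-TZVP; the sum with the median, 9.5 kcal/mol, is 0.2 kcal/mol off, within the allowance.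

This step belongs to the 64 steps counted.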